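`CC[C:3](=[CH2:1])[CH2:9][O:4][C:2](SC)=[S:8]`

S8-C1 has to be made and O4-C9 has to be broken in `CC[C:3](=[CH2:1])[CH2:9][O:4][C:2](SC)=[S:8]>>CC[C:3]([CH2:1][S:8][C:2](SC)=[O:4])=[CH2:9]`. The step drawn here, read from left to right, is a [3,3] rearrangement of an O-allylic thiono compound to the S-allylic thiolo compound, drawn as one step. The reactant is a dithiocarbonate with an alkene in its oxygen-bound chain. Its central carbon, C2, is double-bonded to S8, singly bonded to O4, and carries a methylthio group. O4 links C2 to the methylene carbon C9, which is attached to C3. C3 carries an ethyl group and is double-bonded to C1, a terminal methylene carbon. The product is also a dithiocarbonate with an alkene in its chain, but the chain is bound through sulfur. In it, C2 is double-bonded to O4, singly bonded to S8, and carries the methylthio group. S8 links C2 to the methylene carbon C1, which is attached to C3. C3 carries the ethyl group and is double-bonded to C9, now the terminal methylene carbon. Between the two sides, C2-O4 rises to a double bond and S8-C2 drops to a single bond. In the chain, C9-C3 rises to a double bond and C3-C1 drops to a single bond. C1 and C9 each bear two hydrogens on both sides. Both levels are run on one set of geometries, from B3LYP-D3(BJ)/def2-SVP; electronic energies in the gas phase are used throughout; each reaction energy is taken between the reactant and the product, each at its lowest located minimum. This step's reaction energy reads -17.2 kcal/mol at M06-2X/def2-TZVP and -19.2 kcal/mol at ωB97M-V/def2-TZVP: the reaction energy shifts by -2.0 kcal/mol. Over 344 counted steps of this class, the same change of level shifts the reaction energy by -1.4 kcal/mol in the median, by -1.8 kcal/mol to -1.1 kcal/mol in eight of ten; this step, one of those counted, lies under that span. With a further step of this class in hand, the reaction energy at ωB97M-V/def2-TZVP is estimated as the one at M06-2X/def2-TZVP less 1.4 kcal/mol, with a margin of 0.4 kcal/mol, as far as that span reaches from the median; what the margin covers is the shift's spread among the counted steps, not the error of either level. On this step: -17.2 kcal/mol less 1.4 kcal/mol gives -18.6 kcal/mol, against -19.2 kcal/mol at ωB97M-V/def2-TZVP, 0.6 kcal/mol away, outside the margin.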